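The bonds to make and break here go by the atom labels of `C/[N:9]=[N+:1](\C)[N-:3]c1cccc(F)c1.Cl[C:2]#[CH:8]>>C[N:9]1[N:1](C)[N:3](c2cccc(F)c2)[CH:8]=[C:2]1Cl`. The step drawn here, read from left to right, is a 1,3-dipolar cycloaddition of an azimine to an alkyne.

Two bonds have to form, N9-C2 and N3-C8, and no bond breaks as drawn. N9-N1 drops to a single bond, and C2-C8 drops to a double bond. The azimine `C/[N:9]=[N+:1](\C)[N-:3]c1cccc(F)c1` is an open chain of three nitrogens, with N1 in the middle and N9 and N3 at the ends. N9 carries a methyl group and is drawn with a double bond to N1. N1 carries a second methyl group and a formal positive charge. N3 carries a formal negative charge and an aryl group, a phenyl ring with a fluorine meta to the ring carbon attached to N3. The alkyne `[CH:8]#[C:2]Cl` has just two carbons joined by a triple bond: C2 carries the chlorine and C8 carries the hydrogen. The pairing as drawn puts the chain end with the methyl group, N9, onto the chlorine-bearing carbon, C2. The chain end with the aryl group, N3, goes onto the hydrogen-bearing carbon, C8. The product `C[N:9]1[C:2](Cl)=[CH:8][N:3](c2cccc(F)c2)[N:1]1C` is a neutral five-membered ring made of the three nitrogens in a row and the two carbons. Its one double bond lies between C2 and C8, and no formal charge is left in the drawing. Each of the three nitrogens now bears three single bonds.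

The geometries come from B3LYP-D3(BJ)/def2-SVP; the barriers, electronic energies in the gas phase, count from the separated molecules. The barrier of this step: 7.5 kcal/mol at B3LYP-D3(BJ)/def2-SVP; 12.7 kcal/mol at ωB97M-V/def2-TZVP; the move, +5.2 kcal/mol. Its class, 255 steps computed alike, has a median of +6.0 kcal/mol for that change, with eight of ten from +3.8 kcal/mol to +7.3 kcal/mol: this step lies inside that span. In eight of ten or more of these steps the class's median, added to the barrier at B3LYP-D3(BJ)/def2-SVP, gave the barrier at ωB97M-V/def2-TZVP to within 2.2 kcal/mol: on a next step of the class computed alike allow for that much. This step's own sum, 13.5 kcal/mol, misses its barrier at ωB97M-V/def2-TZVP by 0.8 kcal/mol: within the allowance.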